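The forecaster could see the two drawn structures, the bonds that change, the level and the medium. It could see no energy, no length and no bond order from the calculation.

What do the structures show? The reactant `O=C1C[C:3]2([CH2:5]O2)[CH2:8]1` is a four-membered ring ketone whose carbon C3 is shared with a small ether ring that holds C5 and an oxygen. C8 is a ring carbon next to the carbonyl carbon, and it carries H8. In the product `[CH3:5]O[C:3]1=[CH:8]C(=O)C1` the ether ring is gone. C3-C5 breaks, C8-H8 breaks, and C5-H8 forms, so C5 ends as the carbon of a methoxy group on C3. C3-C8 rises to a double bond. The whole change is `O=C1C[C:3]2(O[CH2:5]2)[CH2:8]1>>O=C1C[C:3](O[CH3:5])=[CH:8]1`.

How high did the forecaster think the climb would be? The forecaster reasoned that a hydrogen shift through four reacting atoms lacks a good orbital pathway and should cost much energy. It reasoned that opening the ether ring should make the carbon-carbon bond easy to stretch. The forecaster argued that the neighbouring carbonyl group could take up negative charge as the hydrogen leaves, so that the transfer would be partly proton-like. It thought that the oxygen on C5 should help that carbon accept the hydrogen. The forecaster concluded that the geometry of the transfer would still be demanding, and that the barrier should stay high for that reason.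

What did it picture at the saddle point? The forecaster expected the carbon-carbon bond to be substantially broken there. It expected the bond from C8 to the hydrogen to be stretched, with the hydrogen roughly midway between its two carbons. The forecaster judged that the transition state would be central, because it thought the bond breaking would be advanced while the hydrogen transfer would be midway.

Now the geometry. The path begins with C8-H8 at 1.10 Å at the reactant end of the path, and the optimised saddle point has C8-H8 at 1.59 Å at the transition state. For this bond, the forecast of 1.40 Å for C8-H8 came out 0.19 Å too short. The hydrogen's new partner can be set beside it: C5-H8 at the transition state, 1.59 Å, and C8-H8, 1.59 Å, are about the same.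

Where is the ring bond? In the calculation it starts as C3-C5 at 1.46 Å at the reactant end of the path and is found as C3-C5 at 1.70 Å at the transition state. The forecast of 2.15 Å for C3-C5 came out 0.45 Å too long.

What moves at the saddle point? The structure has a single imaginary frequency of 1583i cm-1. In that motion, of the stretching of the three forming and breaking bonds in the imaginary mode, C5-H8 makes up 52%, and of the stretching of the three forming and breaking bonds in the imaginary mode, C3-C5 makes up 1%.

How high is the saddle point? As a convention, energies are given in electronic energy at M06-2X/def2-TZVP//B3LYP-D3(BJ)/def2-SVP in the gas phase, unless something else is named, and a barrier is counted from the minimum at the reactant end of the path. The computed climb is a barrier of 84.3 kcal/mol in electronic energy above the minimum at the reactant end of the path at M06-2X/def2-TZVP//B3LYP-D3(BJ)/def2-SVP in the gas phase. On the height, the blind forecast of 55.0 kcal/mol for the barrier in electronic energy above the minimum at the reactant end of the path at M06-2X/def2-TZVP//B3LYP-D3(BJ)/def2-SVP in the gas phase came out 29.3 kcal/mol too low. The other end of the path gives a reaction energy of -7.4 kcal/mol in electronic energy between the minima at the two ends of the path at M06-2X/def2-TZVP//B3LYP-D3(BJ)/def2-SVP in the gas phase.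

How far have the bonds come? Here bond orders are Wiberg bond orders in the IAO basis and charges are IAO charges, at B3LYP-D3(BJ)/def2-SVP. By that measure C8-H8 stands at 80% of its change in bond order at the transition state, and C3-C5 stands at 53% of its change in bond order. For the new bond, C5-H8 stands at 19% of its change in bond order. Over the set, on average the three forming and breaking bonds stand at 51% of their change in bond order. As to the place of the saddle point, the blind forecast that the transition state would be central holds: the saddle point is central.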